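Read as drawn, the diene `[CH2:2]=[CH:1]/[CH:5]=[CH:9]/C1CC1` carries a cyclopropyl ring on C9, while its other terminus C2 is a plain methylene end. The dienophile `[CH2:8]=[CH:3][N+](=O)[O-]` bears the nitro group on C3, and C8 is its methylene end. In the product `O=[N+]([O-])[C@@H]1CC=C[C@@H](C2CC2)C1` a six-membered ring holds both substituents.

Which bonds must change? C2-C3 forms and C9-C8 forms. C2-C1, C5-C9 and C3-C8 each drop to a single bond, and C1-C5 rises to a double bond. At the saddle point the reacting atoms make a ring of six atoms, in the exo shape.

How high would one put the climb from the structures alone? The forecaster reasoned that the nitro group pulls electrons and the cyclopropyl group gives some, so that the pairing should help the addition. It thought that the placing of the two substituents drawn here should cost something against the other regiochemistry. The forecaster assumed that the diene would pay a small price to reach its reactive conformation. As two pi bonds are traded for two sigma bonds, it expected a strong release of energy.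

A convention is needed now: unless something else is named, an energy here is an electronic energy at ωB97M-V/def2-TZVP on geometries from B3LYP-D3(BJ)/def2-SVP in the gas phase, and a barrier is counted from the separated molecules. The saddle point then stands at a barrier of 15.0 kcal/mol in electronic energy above the separated molecules at ωB97M-V/def2-TZVP//B3LYP-D3(BJ)/def2-SVP in the gas phase. On the height of the climb, the blind forecast of 19.0 kcal/mol for the barrier in electronic energy above the separated molecules at ωB97M-V/def2-TZVP//B3LYP-D3(BJ)/def2-SVP in the gas phase lies 4.0 kcal/mol over the calculated value. The blind forecast of -38.0 kcal/mol for the reaction energy in electronic energy between the separate, relaxed molecules of the two sides at ωB97M-V/def2-TZVP//B3LYP-D3(BJ)/def2-SVP in the gas phase lies 10.9 kcal/mol over the calculated value.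

What does the kind of energy do to this figure? With vibrations at their ground level, going from electronic energy to electronic energy with zero-point energy at B3LYP-D3(BJ)/def2-SVP in the gas phase raises the barrier, counted from the separated molecules, by 2.2 kcal/mol. The enthalpy of activation is the difference in heat content between the saddle point and the starting molecules, thermal energy included. For it the calculation gives a barrier of 16.2 kcal/mol in enthalpy above the separated molecules at ωB97M-V/def2-TZVP//B3LYP-D3(BJ)/def2-SVP in the gas phase. The harmonic free energy yields a barrier of 30.7 kcal/mol in free energy (harmonic, 1 atm) above the separated molecules at ωB97M-V/def2-TZVP//B3LYP-D3(BJ)/def2-SVP in the gas phase. Treating the low modes differently leads to a barrier of 31.1 kcal/mol in free energy (low modes after Grimme, 1 atm) above the separated molecules at ωB97M-V/def2-TZVP//B3LYP-D3(BJ)/def2-SVP in the gas phase. The other standard state brings a barrier of 29.2 kcal/mol in free energy (low modes after Grimme, 1 M) above the separated molecules at ωB97M-V/def2-TZVP//B3LYP-D3(BJ)/def2-SVP in the gas phase.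

What do other levels say on the same geometries? Side by side, with the saddle point and the minima on both sides kept as optimised at B3LYP-D3(BJ)/def2-SVP, the barrier in electronic energy above the separated molecules in the gas phase comes to 8.5 kcal/mol at B3LYP-D3(BJ)/def2-SVP, 12.4 kcal/mol at B3LYP-D3(BJ)/def2-TZVP, 6.5 kcal/mol at PBE0-D3(BJ)/def2-SVP, 12.2 kcal/mol at ωB97X-D/def2-SVP and 15.0 kcal/mol at ωB97M-V/def2-TZVP.

And a surrounding medium? For acetonitrile, going from the gas phase to the SMD (solvation model based on density) continuum model of acetonitrile at B3LYP-D3(BJ)/def2-SVP, in electronic energy, moves the barrier, counted from the separated molecules, by 0.9 kcal/mol, which counts as about the same. For toluene, going from the gas phase to the SMD (solvation model based on density) continuum model of toluene at B3LYP-D3(BJ)/def2-SVP, in electronic energy, moves the barrier, counted from the separated molecules, by 0.8 kcal/mol, which counts as about the same.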